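Student: What happens at the reacting atoms in `CC(=O)N1CCN(C(=O)/C=C/c2ccc(Sc3ccc4c(c3)OC[CH:6]O4)c(Cl)c2)CC1.N#C[CH:9]=[CH2:4]>>CC(=O)N1CCN(C(=O)/C=C/c2ccc(Sc3ccc4c(c3)OC[C@@H:6]([CH2:4][CH:9]C#N)O4)c(Cl)c2)CC1`?

Tutor: Begin with the bonds. One new bond forms, C6-C4. No bond breaks as drawn, but C4-C9 drops to a single bond. The drawing shows an attack of a carbon radical on an alkene that bears an acceptor group.

Now look at what sits on those atoms. In the substrate, C6 is the carbon with the unpaired electron. It carries one hydrogen and is bonded to a ring oxygen and a ring methylene group. In the acrylonitrile, C4 is the bare methylene end of the alkene, and C9 bears the cyano group. In the product, C6 carries four different groups, and the unpaired electron stands on C9, next to the cyano group.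

That leaves some open questions. How close are C6 and C4 at the saddle? How much has the alkene bond stretched there? How large is the barrier, and where does the step finish?

Take the distances. The calculation places C6-C4 at 2.31 Å at the saddle point. The alkene bond shows a C4-C9 length of 1.33 Å in the path's first minimum, and then C4-C9 at 1.36 Å at the transition state. Next comes C6-C4 at 1.55 Å at the path's end, with C4-C9 of length 1.49 Å at the product end.

Now for the energies, and one convention: the zero is the two partners' complex, with gas-phase electronic energy. Both geometries and energies rest on the neural network potential OrbMol v2.

How high is the climb? This step has a 6.1 kcal/mol barrier. The start is one located arrangement of the partners, in one conformer, which need not be the lowest.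

And the finish? The step closes with a reaction energy that comes to -26.5 kcal/mol between the two end minima. The potential stands in for ωB97M-V in def2-TZVPD.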